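`CC(=O)[CH:8]=[N+:9]=[N-:1].CS/[CH:7]=[CH:3]/C`

The bonds that change lie in a ring of five atoms: C8, N9 and N1 of the diazo compound `CC(=O)[CH:8]=[N+:9]=[N-:1]` and C7 and C3 of the alkene `CS/[CH:7]=[CH:3]/C`. In the diazo compound, C8 carries one hydrogen and the acetyl group, N9 is the central nitrogen with the formal positive charge, and N1 is the terminal nitrogen with the formal negative charge. In the alkene, C7 carries the methylthio group and C3 carries a methyl group, the two substituents standing trans across the double bond. The product `CS[C@@H:7]1[C@H:8](C(C)=O)[N:9]=[N:1][C@H:3]1C` is a five-membered ring in which C8 is joined to C7 and N1 to C3.

Two bonds form. C8-C7 is a new bond between the carbon next to the acetyl group and the carbon that bears sulfur. N1-C3 is a new bond between the terminal nitrogen and the methyl-bearing carbon. As drawn, C8-N9 drops to a single bond and C7-C3 drops to a single bond, while N9 and N1 remain doubly bonded in the ring. In the transition state, the carbonyl of the acetyl group is s-cis to the reacting C8-N9 double bond.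

The structures leave several things open. How high is the barrier? Where on the path does the transition state lie? How many stages does the path have? At which point of the path has each of the two new bonds reached the middle of its change?

Two conventions are needed to follow the path. For the energies, barriers are counted from the complex of the two partners; unless something else is named they are given in electronic energy, in the gas phase, at B3LYP-D3(BJ)/def2-SVP. For the bonds, the bond orders are of Wiberg's kind, in the IAO basis.

The quantities to watch are the two distances across the gap between the partners, from C8 to C7 and from N1 to C3, with the energy that belongs to them. Near the reactant end, at 3% of the stretch of the path in which the bonds change the electronic energy at B3LYP-D3(BJ)/def2-SVP in the gas phase is 13.6 kcal/mol above the complex of the two partners, with C8-C7 at 2.70 Å (bond order 0.05), N1-C3 at 2.48 Å (0.06).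

The next thing to look for is the top of the profile and its place on the path. In the calculation, the transition state comes at 44% of the stretch of the path in which the bonds change. In terms of the bonds, judged by how far the bond changes have come, the transition state is early. The height of this saddle point is a barrier in electronic energy above the complex of the two partners at B3LYP-D3(BJ)/def2-SVP in the gas phase that comes to 26.4 kcal/mol. Single-point energies on the same geometries yield a barrier in electronic energy above the complex of the two partners at ωB97M-V/def2-TZVP//B3LYP-D3(BJ)/def2-SVP in the gas phase that comes to 29.7 kcal/mol.

The number of stages comes next: the path has a single stage.

Each new bond can then be located by the point at which its change reaches the middle. For the carbon-carbon bond, C8-C7 is half changed at 54% of the stretch of the path in which the bonds change. For the nitrogen-carbon bond, N1-C3 is half changed at 49% of that stretch.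

What remains is the product end, where the same two distances and their bond orders describe the ring that has closed. There, at 99% of the stretch of the path in which the bonds change the electronic energy at B3LYP-D3(BJ)/def2-SVP in the gas phase is 6.6 kcal/mol below the complex of the two partners, with C8-C7 at 1.68 Å (bond order 0.90), N1-C3 at 1.57 Å (0.93).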